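I write the step down: `c1cc(cc2occ(-c3c(OC)cc(O[C@@H]4O[C@@H]([C@H]([C@@H]([C@H]4O)O)O)CO)c([c:5]3)OC[CH:7]=[CH2:9])c(c12)=O)O>>[C@@H:7]1([c:5]2c(OC1)c(cc(OC)c2-c1coc2cc(O)ccc2c1=O)O[C@@H]1O[C@H](CO)[C@@H](O)[C@H](O)[C@H]1O)[CH2:9]`. One bond has to form, C7-C5. No bond breaks as drawn. C9-C7 is a double bond in the reactant and falls to a single bond in the product. That is my whole list.

Now the neighbours. C5 is the ring carbon with the unpaired electron in the reactant. One neighbour of C5 carries the allyl ether oxygen. The other carries the chromone group. The same benzene ring also holds a methoxy group and a sugar linked through oxygen. C7 is the inner alkene carbon, bonded to the methylene next to the ether oxygen. C9 is the terminal methylene. In the product C9 is a methylene radical attached to C7, outside the new ring. The unpaired electron stands on C5 in the reactant and on C9 in the product. In kind, the step is a five-membered ring closure by an aryl radical onto an allyl group.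

Three questions are open for me. How close are C7 and C5 in the transition structure? How much has C9-C7 stretched there? What is the barrier?

I take the forming bond. The calculation gives C7-C5 of length 2.34 Å at the saddle, against C7-C5 at 1.52 Å at the product end. For the alkene bond I line up C9-C7 at 1.32 Å at the reactant end, C9-C7 at 1.34 Å in the transition state and C9-C7 at 1.48 Å at the product end.

Now I turn to energies. The structures and energies were computed with OrbMol v2 (a neural network potential). Before I count anything: gas-phase free energy (low modes treated after Grimme, 298 K, 1 atm) is meant, counted from the reactant-side minimum. How high is the climb? The ring closure comes with a barrier of 2.6 kcal/mol. And the balance of the whole step? I get a reaction energy that comes to -34.9 kcal/mol between the minima at either end. The path began from a single starting conformer. The potential was trained to match ωB97M-V/def2-TZVPD.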